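The three nitrogens of the azimine `C/[N:3]=[N+:5](\C)[N-:7]C1CCC1` form an open chain, and each carries one substituent: a methyl group on N3, a methyl group on N5, which stands between the other two nitrogens, and a cyclobutyl group on N7. As drawn, N3 is joined to N5 by a double bond, N5 bears a formal positive charge and N7 a formal negative charge. The other reactant, the alkyne `FC(F)(F)[C:4]#[CH:2]`, has a carbon-carbon triple bond between C2 and C4. C2 is the terminal carbon and bears a hydrogen, and C4 bears the trifluoromethyl group. The product as drawn is `C[N:3]1[N:5](C)[N:7](C2CCC2)[C:4](C(F)(F)F)=[CH:2]1`. The step drawn here, read from left to right, is a 1,3-dipolar cycloaddition of an azimine to an alkyne. The two ends of the nitrogen chain are the atoms that meet the alkyne: N3 meets C2, and N7 meets C4. Two bonds form, N3-C2 and N7-C4. N3-N5 drops to a single bond, and C2-C4 goes from the triple bond of the alkyne to a double bond. N5-N7 is drawn as a single bond on both sides of the arrow. No bond within the methyl, cyclobutyl or trifluoromethyl groups changes in this step. At the saddle point the reacting atoms N3, N5, N7, C4 and C2 form a ring of five atoms. The product has a new five-membered ring of three nitrogens and two carbons, with no formal charge on any atom; in it the hydrogen-bearing C2 is bonded to N3, and C4, with its trifluoromethyl group, is bonded to N7, which bears the cyclobutyl group. Counted from the separated molecules: electronic energies, gas phase, geometries from B3LYP-D3(BJ)/def2-SVP throughout. This step's barrier reads 12.1 kcal/mol at M06-2X/def2-TZVP and 11.4 kcal/mol at ωB97M-V/def2-TZVP, a move by -0.7 kcal/mol. Its class, 255 steps computed alike, has a median of -0.9 kcal/mol for that change, with eight of ten from -1.7 kcal/mol to -0.2 kcal/mol: this step lies inside that span. Add the class's median to a barrier at M06-2X/def2-TZVP: in eight of ten or more of these steps the sum lay within 0.8 kcal/mol of the barrier at ωB97M-V/def2-TZVP; on a next step of the class allow for as much. On this step itself 12.1 kcal/mol with the median added gives 11.2 kcal/mol, 0.2 kcal/mol from the 11.4 kcal/mol at ωB97M-V/def2-TZVP: within that allowance.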